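`CO[B:5](OC)[CH2:4]/[CH:3]=[CH:2]/Cl.C[CH:7]=[O:6]`

Which bonds have to be made and broken? Keep three labels in view, C2-C7, B5-O6 and C4-B5, as you read the reaction: `CO[B:5](OC)[CH2:4]/[CH:3]=[CH:2]/Cl.C[CH:7]=[O:6]>>CO[B:5](OC)[O:6][C@@H:7](C)[C@H:2](Cl)[CH:3]=[CH2:4]`. As drawn, from left to right, this step is an allylboration of an aldehyde. What do you have on the left? One molecule is a boron compound: B5 carries two methoxy groups and the methylene carbon C4, C4 is joined to C3, C3 has a double bond to C2, and C2 bears a chlorine atom and a hydrogen. The other molecule is acetaldehyde, with O6 doubly bonded to C7, and with a methyl group and a hydrogen on C7. And on the right? You find one molecule, a borate, in which B5 carries three oxygens: the two methoxy oxygens and O6. Which bonds are new there? C2-C7 and B5-O6 are new, and C4-B5 is gone. O6-C7 drops to a single bond, and so does C2-C3, while C3-C4 rises to a double bond. What sits at the two carbons of the new bond? C2 bears the chlorine, a hydrogen and a vinyl group made of C3 and C4; C7 bears O6, a methyl group and a hydrogen. Both are stereocentres as drawn. All energies are electronic energies in the gas phase; the geometries come from B3LYP-D3(BJ)/def2-SVP and stay the same at both levels; each reaction energy is taken between the separate, relaxed molecules of the two sides. This step's reaction energy reads -46.2 kcal/mol at B3LYP-D3(BJ)/def2-SVP and -44.3 kcal/mol at ωB97M-V/def2-TZVP, a shift of +1.9 kcal/mol. For this class (98 counted steps), the median shift is +2.0 kcal/mol, with eight of ten between +0.6 kcal/mol and +2.9 kcal/mol; among those counted, this step lies inside that span. For a further step of this class, the reaction energy at ωB97M-V/def2-TZVP is estimated as the one at B3LYP-D3(BJ)/def2-SVP plus 2.0 kcal/mol, allowing 1.4 kcal/mol, as far as that span reaches from the median; the margin tells how well the one level can stand in for the other in this class, not how accurate either is. This step by the rule: -46.2 kcal/mol plus 2.0 kcal/mol comes to -44.2 kcal/mol; at ωB97M-V/def2-TZVP the calculation gives -44.3 kcal/mol; the two values lie 0.1 kcal/mol apart, inside the margin.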